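Let us begin with what the forecaster has in front of it: the two structures, the bonds that change, the level, the medium and the question. It has no energy, no length and no charge from the calculation. We write the same step on the board: `COc1cccc(/[CH:1]=[CH:6]/[CH2:9][S@:5](C)=[O:2])c1>>COc1cccc([C@@H:1]([CH:6]=[CH2:9])[O:2][S:5]C)c1`.

The step drawn here, read from left to right, is a [2,3]-sigmatropic rearrangement of an allylic sulfoxide or selenoxide (the Mislow-Evans type).

Let us read the drawing slowly. C1 carries the aryl ring with its methoxy group and is doubly bonded to C6. C6 is joined to the methylene carbon C9, and C9 is bonded to S5, which also holds a methyl group and O2. On the right, O2 sits on C1 and still holds S5, while C9 has become a terminal alkene carbon. So C1-O2 forms and C9-S5 breaks. C6-C9 rises to a double bond, C1-C6 drops to a single bond, and S5-O2 drops to a single bond. The reacting atoms C1, C6, C9, S5 and O2 form a ring of five atoms at the transition state.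

Now we follow the forecaster. The forecaster reasoned that the reactant draws stabilisation from conjugation between the C1-C6 double bond and the aryl ring. That conjugation should be gone in the product, where the aryl group would sit on a saturated carbon. Giving it up should add to the barrier, and the barrier should stand somewhat above the bare allyl case. Partial positive character at C1 would find support from the aryl ring, and the forecaster thought this would keep the barrier from climbing too far. The forecaster concluded with one figure for that barrier. The forecaster pictured C1-O2 and C9-S5 each with a definite length at the saddle point, and it expected the second to be clearly stretched beyond a normal single bond. The forecaster concluded that the two bonds would have come equally far, and it called this a central transition state.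

Now for the calculation, and we take the geometry to begin with. The new bond ends up as C1-O2 measuring 1.44 Å at the product end of the path. On the way there, the optimised saddle structure has C1-O2 measuring 2.09 Å at the transition state. The forecast of 2.05 Å for C1-O2 is 0.04 Å shorter than the calculated value and counts as a hit.

Next comes the bond that goes. The path opens with C9-S5 measuring 1.88 Å at the reactant end of the path, and the saddle structure has C9-S5 measuring 2.59 Å at the transition state. The forecast of 2.40 Å for C9-S5 is 0.19 Å shorter than the calculated value.

The motion that carries the molecule across the saddle comes with a single imaginary frequency of 185i cm-1. Of the stretching of the two forming and breaking bonds in the imaginary mode, C1-O2 makes up 59%.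

How far has each bond come? For that question, charges are IAO charges and bond orders are Wiberg bond orders in the IAO basis, at B3LYP-D3(BJ)/def2-SVP. The two bonds that form and break stand at a bond order of 0.33 for C1-O2 at the transition state and a bond order of 0.28 for C9-S5. The rest of the ring carries a bond order of 1.55 for C6-C9, a bond order of 1.37 for C1-C6 and a bond order of 1.16 for S5-O2. C1-O2 has made 34% of its change in bond order, and C9-S5 has made 65% of its change in bond order. By this measure C9-S5 is ahead, so the forecast that the bonds would have come equally far does not hold. The two forming and breaking bonds have made 50% of their change in bond order on average, and the structure has a synchronicity of 0.69 at the transition state. The blind forecast that the transition state would be central holds: the saddle point is central.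

Let us also note the charges on the two ring atoms that stay bonded to each other. On sulfur we write S5 with a charge of 1.04 e at the reactant end of the path beside S5 with a charge of 0.64 e at the transition state. On oxygen we write O2 with a charge of -0.87 e at the reactant end of the path beside O2 with a charge of -0.69 e at the transition state.

That leaves the energy, and we fix our convention: unless something else is named, an energy here is an electronic energy at ωB97X-D/def2-TZVP on geometries from B3LYP-D3(BJ)/def2-SVP in the gas phase and a barrier is counted from the minimum at the reactant end of the path. For the step as a whole we write down a 5.4 kcal/mol reaction energy at ωB97X-D/def2-TZVP//B3LYP-D3(BJ)/def2-SVP in the gas phase, in electronic energy, between the minima at the two ends of the path.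

How high is the climb? One set of structures, the saddle point and the minima on both sides as optimised at B3LYP-D3(BJ)/def2-SVP, gives a barrier in electronic energy above the minimum at the reactant end of the path in the gas phase of 12.1 kcal/mol at B3LYP-D3(BJ)/def2-SVP, 13.9 kcal/mol at B3LYP-D3(BJ)/6-31G(d), 20.1 kcal/mol at M06-2X/6-311+G(d,p), 20.6 kcal/mol at ωB97X-D/6-311+G(d,p) and 26.5 kcal/mol at ωB97X-D/def2-TZVP. The blind forecast of 27.0 kcal/mol for the barrier in electronic energy above the minimum at the reactant end of the path at ωB97X-D/def2-TZVP//B3LYP-D3(BJ)/def2-SVP in the gas phase lies 0.5 kcal/mol over the calculated value and counts as a hit.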